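I begin with the frontier orbitals of the two molecules. Here is the step as drawn: `[CH:6]#[N+:1][NH-:5].CN(c1ccccc1)[C:9]#[N:2]>>CN(c1ccccc1)[c:9]1[nH:5][n:1][cH:6][n:2]1`. Partner A is `[CH:6]#[N+:1][NH-:5]`, which bears N1, N5 and C6, and partner B is `CN([C:9]#[N:2])c1ccccc1`, which bears N2 and C9. I take the occupied levels now: the calculation has the HOMO of partner A at -6.5 eV at B3LYP-D3(BJ)/def2-SVP and the HOMO of partner B at -6.2 eV at B3LYP-D3(BJ)/def2-SVP. The empty levels come next, with the LUMO of partner A at -0.7 eV at B3LYP-D3(BJ)/def2-SVP and the LUMO of partner B at -0.6 eV at B3LYP-D3(BJ)/def2-SVP. Which occupied level pairs with which empty level? The gap from the HOMO of partner B to the LUMO of partner A at B3LYP-D3(BJ)/def2-SVP, 5.6 eV, is smaller than the gap from the HOMO of partner A to the LUMO of partner B at B3LYP-D3(BJ)/def2-SVP, 5.9 eV.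

I name the step now. As drawn, from left to right, this step is a 1,3-dipolar cycloaddition of a nitrile imine to a nitrile.

Next I go to the drawing. C6-N2 forms. N5-C9 forms. The product holds a five-membered ring, and I walk round it: C9, N5, N1, C6, N2. N1 carries a formal positive charge and N5 a formal negative one. C6 and N5 each carry one hydrogen. C9 carries an amino nitrogen with a methyl and a phenyl group. I write down what is open. How long are the new bonds at the saddle point? How far has each come? What happens to the bonds already present? Which partner gives electrons?

I take the lengths. At the saddle point the reacting atoms form a ring of five atoms. C6-N2 at the transition state, 2.03 Å, is shorter than N5-C9, 2.46 Å.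

Now for progress. Charges are IAO charges and bond orders are Wiberg bond orders in the IAO basis, at B3LYP-D3(BJ)/def2-SVP. The optimised structure has a bond order of 0.33 for C6-N2 at the transition state and a bond order of 0.15 for N5-C9. C6-N2 stands at 25% of its change in bond order, and N5-C9 stands at 12% of its change in bond order. What of the bonds inside the partners? Here I read a bond order of 1.46 for N1-N5, a bond order of 2.03 for C6-N1 and a bond order of 2.52 for N2-C9.

What about the sequence? Along the path N5-C9 lags behind C6-N2. Along the path the bonds change in one stage. And the position on the path? The transition state is early.

Electrons next. Partner B has given up 0.06 e of charge at the transition state, and partner A has taken up 0.06 e of charge at the transition state.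

Now I turn to energies. What follows is electronic energy at ωB97M-V/def2-TZVP on geometries from B3LYP-D3(BJ)/def2-SVP in the gas phase wherever nothing else is named, with each barrier counted from the separated molecules. What does it cost to bend each partner into shape? The electronic distortion energy of partner B at B3LYP-D3(BJ)/def2-SVP in the gas phase, 3.2 kcal/mol, is smaller than that of partner A, 15.7 kcal/mol. Then I let the two bent partners meet. Their contact comes with an electronic interaction energy of -12.3 kcal/mol between the two distorted partners at the transition state at B3LYP-D3(BJ)/def2-SVP in the gas phase.

How high is the climb? The calculation gives a barrier in electronic energy above the separated molecules at ωB97M-V/def2-TZVP//B3LYP-D3(BJ)/def2-SVP in the gas phase that comes to 9.5 kcal/mol.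

Where does the step end? I close with a reaction energy in electronic energy between the separate, relaxed molecules of the two sides at ωB97M-V/def2-TZVP//B3LYP-D3(BJ)/def2-SVP in the gas phase that comes to -87.2 kcal/mol.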